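The groups on and next to the reacting atoms can be read from the reaction as drawn: `CCC/C(C)=[C:3]1/[CH2:7][C:1](=O)[O:5]1>>CCCC(C)=[C:3]=[O:5].O=[C:1]=[CH2:7]`. As drawn, from left to right, this step is a [2+2] cycloreversion of a 4-alkylidene beta-lactone to two ketenes. The reactant `CCC/C(C)=[C:3]1/[CH2:7][C:1](=O)[O:5]1` is built on a four-membered ring of three carbons and one oxygen. C3 carries a double bond out of that ring, to a carbon that bears a methyl group and a propyl chain. C7 is a methylene carbon with two hydrogens, bonded to C3 and to C1. C1 is a carbonyl carbon, with its oxygen outside the ring and single bonds to C7 and O5. O5 is the ring oxygen, bonded to C1 and C3. One product, `CCCC(C)=[C:3]=[O:5]`, is the ketene that holds C3 and O5, with the methyl group and the propyl chain on the carbon double-bonded to C3. The other product, `[CH2:7]=[C:1]=O`, is the parent ketene, which holds C7 and C1, with two hydrogens on C7 as its methylene end. Two bonds break: C7-C3 and C1-O5. The product side has no bond between atoms that were unbonded in the reactant. C7-C1 rises to a double bond, and O5-C3 rises to a double bond. C1 and C3 each end as the central carbon of a ketene. A reaction energy is the difference between the separate, relaxed molecules of the two sides; all energies are electronic energies in the gas phase; one set of geometries, optimised at B3LYP-D3(BJ)/def2-SVP, serves both levels. This step's reaction energy reads 31.1 kcal/mol at B3LYP-D3(BJ)/def2-SVP and 24.8 kcal/mol at B3LYP-D3(BJ)/def2-TZVP, a shift of -6.3 kcal/mol. For this class (54 counted steps), the median shift is -6.3 kcal/mol, with eight of ten between -7.4 kcal/mol and -6.0 kcal/mol; among those counted, this step lies inside that span. For a further step in this class, the estimate of the reaction energy at B3LYP-D3(BJ)/def2-TZVP is the value at B3LYP-D3(BJ)/def2-SVP less 6.3 kcal/mol, allowing 1.1 kcal/mol, as far as that span reaches from the median; such a margin covers the move from one level to the other and says nothing of the error left at the second. On this step 31.1 kcal/mol less 6.3 kcal/mol gives 24.8 kcal/mol, which is the value computed at B3LYP-D3(BJ)/def2-TZVP to the tenth. With the geometries unchanged, a better level, ωB97M-V/def2-TZVP, gives this step a reaction energy of +31.3 kcal/mol.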